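In the step `COC(=O)[C:2]#[N+:1][N-:7]C.FC(F)(F)[C:6]#[N:4]>>COC(=O)[c:2]1[n:1][n:7](C)[c:6](C(F)(F)F)[n:4]1`, does one of the two new bonds run ahead of the other on the way to the ring?

The step drawn here, read from left to right, is a 1,3-dipolar cycloaddition of a nitrile imine to a nitrile.

Partner A is `C[N-:7][N+:1]#[C:2]C(=O)OC`, which bears N1, C2 and N7, and partner B is `[N:4]#[C:6]C(F)(F)F`, which bears N4 and C6. In partner A, N1 carries a formal plus charge and N7 a formal minus charge, and N1 stands between C2 and N7. The ester group sits on C2 and a methyl group on N7. In partner B, C6 is triply bonded to N4 and carries the trifluoromethyl group.

Which bonds have to form? The drawing names two, C2-N4 and N7-C6, and it shows no bond that breaks. Closing both gives the five-membered ring of `COC(=O)[c:2]1[n:4][c:6](C(F)(F)F)[n:7](C)[n:1]1`, in which N1 and N4 bear no substituent. The ends of partner A, C2 and N7, each have to find their own end of partner B. What remains open is how the electrons move, how close the atoms stand at the saddle point, and what the climb costs.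

Which partner gives electrons to the other? The frontier orbitals of the two molecules speak first: the gap from the HOMO of partner B to the LUMO of partner A at B3LYP-D3(BJ)/def2-SVP, 9.4 eV, is larger than the gap from the HOMO of partner A to the LUMO of partner B at B3LYP-D3(BJ)/def2-SVP, 5.6 eV. The atoms can be consulted as well. The bond orders are of Wiberg's kind, in the IAO basis and the charges are IAO charges, at B3LYP-D3(BJ)/def2-SVP. Within partner A, C2 carries -0.07 e on C2 at the reactant end of the path and then 0.05 e on C2 at the transition state. Within partner B, N4 carries -0.17 e on N4 at the reactant end of the path and then -0.22 e on N4 at the transition state.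

How close have the reacting atoms come at the saddle point? The optimised structure, with its ring of five reacting atoms, has lengths of 2.29 Å for C2-N4 and 2.19 Å for N7-C6. For scale, the finished ring has a C2-N4 distance of 1.36 Å at the product end of the path and an N7-C6 distance of 1.36 Å.

How much of each new bond exists at that point? The calculation finds a C2-N4 bond order of 0.20 at the transition state and an N7-C6 bond order of 0.23. Set against the finished ring, C2-N4 has covered 15% of the way to its product bond order, and N7-C6 has covered 17% of the way to its product bond order. The ring bonds already present stand at an N1-N7 bond order of 1.48, a C2-N1 bond order of 2.05 and an N4-C6 bond order of 2.65.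

That brings back the opening question. At the transition state, N7-C6 and C2-N4 are about equally far along. Followed over the whole path, along the path N7-C6 and C2-N4 change together. The path runs in one stage.

Where between the reactants and the product does the saddle point lie? The saddle point is early.

How high is the climb to it, and where does the step end? Unless something else is named, an energy here is a free energy (low modes after Grimme, 1 M) at ωB97M-V/def2-TZVP on geometries from B3LYP-D3(BJ)/def2-SVP in the gas phase, and a barrier is counted from the separated molecules. For the climb, the calculation gives a barrier of 16.5 kcal/mol in free energy (low modes after Grimme, 1 M) above the separated molecules at ωB97M-V/def2-TZVP//B3LYP-D3(BJ)/def2-SVP in the gas phase. For the end of the step, the computed figure is a reaction energy of -76.0 kcal/mol in free energy (low modes after Grimme, 1 M) between the separate, relaxed molecules of the two sides at ωB97M-V/def2-TZVP//B3LYP-D3(BJ)/def2-SVP in the gas phase.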